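Which bonds change in the step `CC(C)(C)[C@@H:1]1[C:2](=O)[CH:9]=[C:6]1Cl>>CC(C)(C)/[CH:1]=[C:6](/Cl)[CH:9]=[C:2]=O`, and how high is its barrier?

C1 bears a tert-butyl group and one hydrogen, and it is a stereocentre as drawn. Next to it on one side stands C2, a ketone carbon that bears the carbonyl oxygen. On its other side stands C6, which bears a chlorine atom. C9 bears one hydrogen and links C2 to C6. The reactant `CC(C)(C)[C@@H:1]1[C:2](=O)[CH:9]=[C:6]1Cl` thus has a four-membered ring of carbon atoms, running C1, C2, C9, C6 and back to C1, with its one ring double bond between C9 and C6.

The step drawn here, read from left to right, is an electrocyclic ring opening of a cyclobutenone to a vinylketene.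

C2-C1 breaks, and it is the one bond that does: it joins the ketone carbon to the carbon bearing the tert-butyl group, and the ring opens there. No bond forms between atoms that were unconnected in the reactant. The other three changes are changes of order along the chain that remains, from C2 through C9 and C6 to C1. C9-C6 drops to a single bond. C6-C1 rises to a double bond. C2-C9 rises to a double bond.

The product `CC(C)(C)/[CH:1]=[C:6](/Cl)[CH:9]=[C:2]=O` is an open chain with no stereocentre. New in it are the ketene unit, where C2 is doubly bonded to both C9 and the oxygen, and the alkene C6-C1, where C1 now bears the tert-butyl group and one hydrogen and C6 bears the chlorine atom, the two groups drawn on opposite sides.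

On geometries from B3LYP-D3(BJ)/def2-SVP throughout: electronic energies in the gas phase, with barriers from the reactant at its lowest located minimum.

The barrier of this step: 30.8 kcal/mol at M06-2X/def2-TZVP; 31.6 kcal/mol at ωB97M-V/def2-TZVP; the move, +0.8 kcal/mol.

Of its class 578 steps are computed alike: for them that move has a median of +0.8 kcal/mol, and eight of ten lie between +0.4 kcal/mol and +1.2 kcal/mol: this step lies inside that span.

Add the class's median to a barrier at M06-2X/def2-TZVP: in eight of ten or more of these steps the sum lay within 0.4 kcal/mol of the barrier at ωB97M-V/def2-TZVP; on a next step of the class allow for as much.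

On this step itself 30.8 kcal/mol with the median added gives 31.6 kcal/mol, 0.0 kcal/mol from the 31.6 kcal/mol at ωB97M-V/def2-TZVP: within that allowance.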